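Bonds to make and break in `CC(C)O/[C:2]([CH:3]=[CH2:6])=[CH:4]/[CH:8]=[C:1]=O>>CC(C)O[C:2]1=[CH:3][CH2:6][C:1](=O)[CH:8]=[CH:4]1`: C1-C6 is the one to make, and nothing has to be broken outright.

As drawn, from left to right, this step is a six-electron ring closure of a dienylketene to a cyclohexa-2,4-dienone.

Start with the reactant, `[CH2:6]=[CH:3]/[C:2](=[CH:4]\[CH:8]=[C:1]=O)OC(C)C`. It is an open chain of six carbons, running C6, C3, C2, C4, C8, C1, with the ketene oxygen on C1. C6 is a methylene end, doubly bonded to C3. C3 carries one hydrogen and is joined to C2 by a single bond. C2 has no hydrogen: it bears the isopropoxy group through its oxygen and is doubly bonded to C4. C4 and C8 each carry one hydrogen and are linked by a single bond. C8 is doubly bonded to C1, and C1 has a second double bond, to the ketene oxygen, and no hydrogen. Across the double bond between C2 and C4, C3 and C8 are drawn on the same side, with the isopropoxy oxygen opposite C8.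

C6 and C1 are the two ends of the chain, and C1-C6 is the new bond. Along the chain, every other bond changes: C3-C6 drops to a single bond, C2-C3 rises to a double bond, C4-C2 drops to a single bond, C8-C4 rises to a double bond, and C1-C8 drops to a single bond. No hydrogen changes its atom, and the isopropoxy group stays on C2.

The product, `CC(C)O[C:2]1=[CH:3][CH2:6][C:1](=O)[CH:8]=[CH:4]1`, has a ring of six carbons closed at C1-C6. C1 is now a ketone carbon bonded to C8 and C6, and C6 is a ring methylene between C1 and C3.

On geometries from B3LYP-D3(BJ)/def2-SVP throughout: electronic energies in the gas phase, with barriers from the reactant at its lowest located minimum.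

The barrier of this step: 16.9 kcal/mol at M06-2X/def2-TZVP; 16.3 kcal/mol at ωB97M-V/def2-TZVP; the move, -0.6 kcal/mol.

Of its class 63 steps are computed alike: for them that move has a median of -0.7 kcal/mol, and eight of ten lie between -1.1 kcal/mol and -0.5 kcal/mol: this step lies inside that span.

A next step of this class computed alike: its barrier at M06-2X/def2-TZVP plus the class's median, give or take 0.4 kcal/mol, is what to expect at ωB97M-V/def2-TZVP: it held in eight of ten or more of these steps.

For this step the sum is 16.2 kcal/mol and the barrier at ωB97M-V/def2-TZVP 16.3 kcal/mol: 0.1 kcal/mol apart, within the allowance.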